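Study notes, drawn structures on the table: `[CH2:7]1[C@H](C(c2c(cc(cc2O1)O)OC)=O)Cc1ccc(cc1)O.O=C1[N:8](C(c2ccccc21)=O)[O:5]>>c1cc(ccc1O)C[C@H]1C(=O)c2c(OC)cc(cc2O[CH:7]1)O.c12c(C([N:8]([OH:5])C1=O)=O)cccc2`. The substrate has a six-membered ring that holds the ring oxygen and the ketone carbon. C7 is the methylene carbon of that ring, bonded to the ring oxygen and to the carbon that bears the hydroxybenzyl group. The phthalimide oxyl has its radical oxygen O5 on N8. On the right, O5 carries the former H7 and C7 is the radical centre. C7-H7 breaks and H7-O5 forms.

This is a hydrogen atom transfer to the phthalimide N-oxyl radical.

The forecaster saw the structures, the bonds that change, the method and what was asked, and no number. The forecaster pictured a nearly linear arrangement of C7, H7 and O5. It reasoned that the ring oxygen would help a radical at C7 through lone pair donation, and that the help would be moderate because this oxygen would also share its lone pairs with the aromatic ring. The forecaster thought the inductive pull of the carbonyl group would slightly disfavour an electrophilic abstraction at C7. The forecaster judged that the new oxygen-hydrogen bond would be fairly weak because the oxyl radical would be stabilised. It expected H7 somewhat closer to O5 than to C7 in the transition structure. It guessed a length for H7-O5 and a length for C7-H7 from that picture. For the barrier it reasoned that loss of zero-point energy in the stretching mode would lower the climb, and that tighter alignment of the two partners would add some free energy. The forecaster assumed that no large entropy penalty for bringing two molecules together should apply. It guessed one value for the barrier from all this.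

Now the calculation. From here on, gas-phase free energy (298 K and 1 atm, low modes after Grimme) is meant, counted from the complex of the two partners. The coordinates and energies were computed with a neural network potential, OrbMol v2. The potential imitates ωB97M-V/def2-TZVPD. Every electronic energy carries a correction from a small network taught on related steps at the potential's target DFT level.

Energies come up here: this step shows an energy of reaction of 14.1 kcal/mol between the minima at either end, with the products still together as one complex. The step carries a barrier that comes to 26.7 kcal/mol. The blind forecast of 14.0 kcal/mol for the barrier lies 12.7 kcal/mol under the calculated value. One conformer and arrangement of the partners was followed, and a lower one is not ruled out.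

On to the geometry. Around O5 the computation gives an N8-O5 distance of 1.25 Å at the reactant end, N8-O5 at 1.33 Å in the transition state and N8-O5 at 1.36 Å at the product end of the path.

Take C7-H7. The reactant shows a C7-H7 distance of 1.09 Å in the path's first minimum, against C7-H7 at 1.36 Å in the transition structure. The guess of 1.30 Å for C7-H7 is 0.06 Å shorter than the calculated value.

On the oxygen side, the product has H7-O5 of length 0.98 Å at the product end of the path, and the computed saddle point has H7-O5 at 1.22 Å at the saddle. The guess of 1.20 Å for H7-O5 is 0.02 Å shorter than the calculated value. Thermal terms stem from the potential without the correction.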